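`C=C/[CH:8]=[N+:6](/C)[CH2-:4].C[Se][CH:2]=[CH2:3]`

Which bonds have to be made here? Look for C8-C3 and C4-C2 in the reaction as drawn: `C=C/[CH:8]=[N+:6](/C)[CH2-:4].C[Se][CH:2]=[CH2:3]>>C=C[C@H:8]1[N:6](C)[CH2:4][C@@H:2]([Se]C)[CH2:3]1`. The step drawn here, read from left to right, is a 1,3-dipolar cycloaddition of an azomethine ylide to an alkene. What are you looking at on the left? The ylide is an open chain: N6 carries the formal positive charge and is double-bonded to C8, and C4, a methylene end with the formal negative charge, is bonded to N6. N6 also bears a methyl group, and C8 bears one hydrogen and a vinyl group. The other molecule is methyl vinyl selenide: C2 bears the methylseleno group and one hydrogen, and C3 is its methylene end, double-bonded to C2. And on the right? You have one neutral molecule, a pyrrolidine, whose five-membered ring runs N6, C4, C2, C3, C8 and closes on N6. C8-C3 is a new bond, and C4-C2 is a new bond. Which bonds are gone? No bond breaks outright: C8-N6 drops to a single bond, and C3-C2 drops to a single bond. Where do the groups stand now? The vinyl group stands on C8, the methylseleno group on C2 and the methyl group on N6, and C8 and C2 are stereocentres, each with its configuration drawn. Each reaction energy is taken between the separate, relaxed molecules of the two sides; the comparison is of electronic energies in the gas phase; the geometries come from B3LYP-D3(BJ)/def2-SVP and stay the same at both levels. At B3LYP/def2-SVP this step's reaction energy is -51.9 kcal/mol; at B3LYP-D3(BJ)/def2-SVP it is -60.7 kcal/mol: the reaction energy shifts by -8.8 kcal/mol. Among the 449 steps counted for this class, the shift has a median of -8.0 kcal/mol, eight of ten from -9.3 kcal/mol to -6.5 kcal/mol; among those counted, this step lies inside that span. With a further step of this class in hand, take 8.0 kcal/mol off its reaction energy at B3LYP/def2-SVP to estimate the one at B3LYP-D3(BJ)/def2-SVP, give or take 1.5 kcal/mol (how far the span above reaches from its median); what the margin covers is the shift's spread among the counted steps, not the error of either level. On this step: -51.9 kcal/mol less 8.0 kcal/mol gives -59.9 kcal/mol, where B3LYP-D3(BJ)/def2-SVP gives -60.7 kcal/mol, 0.8 kcal/mol away, inside the margin.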